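What can be read off the drawings before any number is asked for? In `COc1cccc(/[C:5](C)=[S+:1]/[O-:3])c1` and in `C/[C:5](=[S+:1]\[O-:3])C1CCCC1`, C5 carries a methyl group and is doubly bonded to S1, and S1 carries O3. The partner in both reactions is `[CH:6]#[C:7]C(F)(F)F`, whose C7 bears the trifluoromethyl group while C6 bears the hydrogen. The one thing that differs is the second group on C5: a 3-methoxyphenyl ring in one member, a cyclopentyl ring in the other. That group sits on a reacting atom. C5 is an atom that gains a bond: C5-C6 forms, O3-C7 forms, C5-S1 drops to a single bond, C6-C7 drops to a double bond, and the product carries a ring of five atoms made of C5, S1, O3, C7 and C6.

What should a swap on that atom do? The forecaster reasoned that the aryl ring would conjugate with the carbon-sulfur double bond in the reactant. It expected that conjugation to be lost as C5 pyramidalized, and that loss should raise the barrier. The forecaster argued that a cyclopentyl group would have no conjugation to give up, and that it would enrich C5 through induction. The forecaster thought that this richer C5 would strengthen the interaction with the alkyne. The forecaster concluded that the cyclopentyl member would have the lower barrier, and it guessed a size for the gap. Barriers are counted from the separated molecules; unless something else is named they are given in electronic energy, in the gas phase, at ωB97M-V/def2-TZVP//B3LYP-D3(BJ)/def2-SVP. The blind forecast that the cyclopentyl member would have the lower barrier does not hold: the barrier in electronic energy above the separated molecules at ωB97M-V/def2-TZVP//B3LYP-D3(BJ)/def2-SVP in the gas phase for the cyclopentyl member, 21.2 kcal/mol, is higher than that for the 3-methoxyphenyl member, 18.9 kcal/mol. Turning to the size of the difference, the blind forecast of 1.5 kcal/mol for the gap by which the cyclopentyl member would lie below the other, both barriers taken in electronic energy above the separated molecules at ωB97M-V/def2-TZVP//B3LYP-D3(BJ)/def2-SVP in the gas phase, came out 3.8 kcal/mol too large.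

How large is the difference when it is stated from one member to the other? The barrier in electronic energy above the separated molecules at ωB97M-V/def2-TZVP//B3LYP-D3(BJ)/def2-SVP in the gas phase of the 3-methoxyphenyl member lies 2.3 kcal/mol below that of the cyclopentyl member. What does the level used for the geometries give for the same pair? The barrier in electronic energy above the separated molecules at B3LYP-D3(BJ)/def2-SVP in the gas phase for the 3-methoxyphenyl member, 10.0 kcal/mol, is lower than that for the cyclopentyl member, 11.6 kcal/mol.

A barrier is one number, and it names no bond. What has to be known next is how each transition state looks, bond by bond. The varied group stands on C5. The next bond to ask about is C5-C6, with O3-C7 beside it as the other bond that forms. By bond order is meant the Wiberg bond order in the IAO basis, at B3LYP-D3(BJ)/def2-SVP. The optimised structures show 2.26 Å for C5-C6 and 2.08 Å for O3-C7 at the transition state of the 3-methoxyphenyl member, next to 2.25 Å for C5-C6 and 2.14 Å for O3-C7 at the transition state of the cyclopentyl member. How far have the bonds come in each member? The two members are about the same in the C5-C6 distance, the share of its change in bond order that C5-C6 has made and the share of its change in bond order that O3-C7 has made, all at the transition state. Where on the path do the two saddle points stand? The transition state is early in both members. And where does the step end? At the end of the step, the reaction energy in electronic energy between the separate, relaxed molecules of the two sides at ωB97M-V/def2-TZVP//B3LYP-D3(BJ)/def2-SVP in the gas phase for the cyclopentyl member, -54.9 kcal/mol, is lower than that for the 3-methoxyphenyl member, -52.0 kcal/mol.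

What remains is O3-C7, the bond that closes on the carbon bearing the trifluoromethyl group. O3-C7 at the transition state of the 3-methoxyphenyl member, 2.08 Å, is shorter than that bond at the transition state of the cyclopentyl member, 2.14 Å. Does the O3-C7 distance at the transition state go along with the barrier in this pair?

In this pair the lower barrier in electronic energy above the separated molecules at ωB97M-V/def2-TZVP//B3LYP-D3(BJ)/def2-SVP in the gas phase goes with the shorter O3-C7 distance at the transition state.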